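Groups first. In the reactant, `CC[C:2](=[O:3])[C:4]1=[C:9]([CH3:6])CCCC1`, C2 is a carbonyl carbon: O3 sits on it by a double bond, with an ethyl group on one side and ring carbon C4 on the other. C4 is double-bonded to C9 inside a six-membered carbocycle, and each of the two also has a ring methylene as neighbour. C9 carries the methyl carbon C6, and H6 is one of the three hydrogens on C6. Other side of the arrow: `CC/[C:2]([OH:3])=[C:4]1\CCCC[C:9]1=[CH2:6]`. As drawn, from left to right, this step is a [1,5] sigmatropic shift of hydrogen from a methyl group, cis to the carbonyl group, to the oxygen of an enone or enal, giving a dienol.

New on the product side is the O3-H6 bond, which makes O3 a hydroxyl oxygen on C2. Gone is the C6-H6 bond: H6 passes from C6 to O3. C6-C9 rises to a double bond, and C6 is now a terminal methylene with two hydrogens. C2-C4 rises to a double bond, outside the ring. C4-C9 drops to a single bond. C2-O3 drops to a single bond. C4 and C9, neighbours in the ring, each carry an exocyclic double bond in the product. As drawn, O3 stands cis to C9 across C2-C4.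

A reaction energy is the difference between the reactant and the product, each at its lowest located minimum; all energies are electronic energies in the gas phase; one set of geometries, optimised at B3LYP-D3(BJ)/def2-SVP, serves both levels. At M06-2X/def2-TZVP this step's reaction energy is 9.9 kcal/mol; at ωB97M-V/def2-TZVP it is 11.1 kcal/mol: the reaction energy shifts by +1.2 kcal/mol. Among the 225 steps counted for this class, the median shift is +1.8 kcal/mol and eight of ten fall between +1.5 kcal/mol and +2.3 kcal/mol; this step is not among those counted; it lies under that span. For a further step of this class, its reaction energy at M06-2X/def2-TZVP plus 1.8 kcal/mol stands for the one at ωB97M-V/def2-TZVP; 0.5 kcal/mol is the margin, that span's farthest reach from its median; it is the shift's spread that the margin measures: how near either level comes to the true value is another matter. This step by the rule: 9.9 kcal/mol plus 1.8 kcal/mol comes to 11.7 kcal/mol, where ωB97M-V/def2-TZVP gives 11.1 kcal/mol; the difference, 0.6 kcal/mol, is outside the margin; if the 1.8 kcal/mol is left out, the gap comes to 1.2 kcal/mol.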